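What barrier and what transition state belong to the step `C1(C)=C([C@]2(CCCC([C@@H]2[C@H](O)C1=O)(C)C)C)CC[C@]1([OH:3])C[C@H](OC1)OC.C1CCCN1c1cc[n+:8]([C:4](=O)C(C)C)cc1.CC(C)C(=O)[O-:7]>>C1CC[C@]2([C@@H]([C@H](O)C(C(C)=C2CC[C@@]2(C[C@H](OC2)OC)[O:3][C:4](C(C)C)=O)=O)C1(C)C)C.O=C([OH:7])C(C)C.c1[n:8]ccc(c1)N1CCCC1`? The forecaster pictured O3 attacking the activated carbonyl carbon C4, while O7 would remove H3 as a general base and C4-N8 would break to release the pyrrolidinopyridine. In kind, the step is an acyl transfer from an acyl pyridinium ion to an alcohol, with a carboxylate taking the proton. In the drawn structures O3-C4 forms, H3-O7 forms, C4-N8 breaks and O3-H3 breaks.

The forecaster pictured the reactants in the gas phase as a tight contact ion pair. It reasoned that part of this electrostatic stabilisation would have to be given up on neutralising the charge. The forecaster thought the pyrrolidine donor would make the pyridinium a less eager electrophile and a poorer leaving group. It reasoned that the tertiary carbinol carbon and the branched isopropyl group would add cost at C4. The forecaster argued that the carboxylate would give strong assistance as a gas-phase base. The forecaster judged the barrier from these costs and that assistance.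

The forecaster expected C4-N8 to be clearly stretched at the saddle point, partly broken but not gone. It reasoned that this amide-like bond would be weak in the cation and that the neutral pyridine would be a stable leaving group. The forecaster reasoned that a carboxylic acid would be far more acidic than an alcohol in the gas phase. It expected the proton to have moved toward O7 with O3 bonded significantly to C4, and it expected H3-O7 to be only modestly longer than a normal hydroxyl bond.

The energies and coordinates were taken from OrbMol v2 (a neural network potential). The potential stands in for ωB97M-V/def2-TZVPD. The electronic energies were corrected by a small network trained on similar steps at the potential's target DFT level. Energies are gas-phase electronic energy, counted from the minimum on the reactant side; at the start of the path the molecules form a single complex. The energy balance of the step is a reaction energy that comes to -15.3 kcal/mol between the two end minima, where the products stay together as one complex. The step has a barrier of 9.4 kcal/mol, and the blind forecast of 14.0 kcal/mol for the barrier turned out 4.6 kcal/mol too high. A single conformer and arrangement of the partners was followed, and a lower one is not ruled out.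

Now the geometry. Bond orders are Wiberg's, taken from GFN2-xTB. At the new ester link the transition state has O3-C4 of length 1.93 Å at the saddle, and the product has O3-C4 at 1.36 Å at the end of the path. The same structure carries a bond order of 0.35 for O3-C4 at the transition state.

The proton comes next. The reactants have O3-H3 of length 1.00 Å at the path's start, and the transition state has O3-H3 measuring 1.31 Å in the transition structure. That structure also carries a bond order of 0.27 for O3-H3 and a bond order of 0.55 for H3-O7. The acid formed has H3-O7 of length 0.98 Å at the end of the path, and the transition state has H3-O7 measuring 1.12 Å at the saddle. The guess of 1.12 Å for H3-O7 turned out right to the printed digit.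

The remaining bond is the one to the ring nitrogen. The transition state shows a bond order of 0.80 for C4-N8. The reactants have C4-N8 of length 1.48 Å at the start of the path, and the transition state has C4-N8 measuring 1.54 Å in the transition state. The forecast of 1.75 Å for C4-N8 proved 0.21 Å too long. The electronic energies hold no zero-point energy, while a hydrogen moves in this step. At the end of this path the pyridine has left the carbon; a shallow tetrahedral adduct on the way is not ruled out at the reference level.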